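Look at this step with me, and keep the structures in front of you: `c1(-c2c(OC)cc(c(OC)c2)/[CH:7]=[CH:3]/[C:9](c2ccc(F)cc2)=O)c(C)cccc1.COC(=O)C[S-:2]>>c1c(/[C:9](=[CH:3]\[C@H:7]([S:2]CC(OC)=O)c2cc(OC)c(cc2OC)-c2c(cccc2)C)[O-])ccc(F)c1`. The forecaster thought at once of a soft sulfur anion meeting an aryl ketone with a double bond beside its carbonyl group. The forecaster had the drawings, the changing bonds, the method and the questions, but no number. The reaction is a conjugate addition of a thiolate to an unsaturated carbonyl compound. Read the drawing and you find that C7-S2 forms, C7-C3 drops to a single bond, C3-C9 rises to a double bond, and the bond from C9 to its oxygen drops to a single bond. In the product the oxygen on C9 carries the negative charge.

What would you weigh at C7? The forecaster reasoned that the two methoxy groups on the ring at C7 would donate electrons into the substrate, and that C7 would be a weaker electrophile. It reasoned that this conjugation would be lost at a tetrahedral carbon. And at the other end of the substrate? The forecaster judged that the fluorophenyl ketone should help a little, because it would stabilise the developing enolate charge.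

Now for the sulfur partner. The forecaster argued that the neighbouring ester group would make the thioglycolate thiolate a weaker nucleophile than a simple alkyl thiolate. The forecaster assumed that ion-dipole contacts between the partners in the gas phase would be partly given up at the transition state. The forecaster concluded that the barrier should exceed that of a bare acrolein-type acceptor, and it guessed a figure for it. What about the new bond? The forecaster reasoned that a nearly thermoneutral step and a large, polarisable sulfur should keep the forming C7-S2 bond long at the saddle point, and it guessed a length for it.

Now you can turn to the calculation. The neural network potential OrbMol v2 supplied structures and energies. The potential was trained to match ωB97M-V/def2-TZVPD. Geometries and energies both carry a correction from a small network trained on similar steps at the potential's target DFT level. Numbers mean gas-phase electronic energy, measured from the complex of the two partners.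

How high is the climb? The calculation finds an activation barrier of 7.2 kcal/mol. The blind forecast of 9.0 kcal/mol for the barrier came out 1.8 kcal/mol too high. The step as a whole carries a reaction energy of 2.8 kcal/mol between the minima at either end. One arrangement and conformer of the partners was followed, and a lower one is not ruled out.

How far have the bonds changed at the saddle point? Bond orders (Wiberg) and charges were taken from GFN2-xTB. The transition state shows C7-S2 with a bond order of 0.44 at the transition state, C7-C3 with a bond order of 1.39 and C3-C9 with a bond order of 1.27. Which way has the charge gone? The thioglycolate thiolate has given up electron density at the saddle point, and the substrate has taken up electron density at the saddle point.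

Now look at the forming bond itself. The optimised structures carry C7-S2 at 1.88 Å at the product end of the path and C7-S2 at 2.28 Å at the saddle. The forecast of 2.40 Å for C7-S2 ended up 0.12 Å too long. The saddle point lies below the separated partners.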